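Which groups sit on the reacting atoms can be read straight from the drawing: `COC(=O)[N-:9][N+:7](C)=[CH2:1].Clc1ccc([C:3]#[CH:2])cc1>>COC(=O)[N:9]1[N:7](C)[CH2:1][CH:2]=[C:3]1c1ccc(Cl)cc1`. In the left-hand molecule, N9 carries the methyl ester group and the formal negative charge. Its neighbour N7 carries a methyl group and the formal positive charge, and N7 is double-bonded to C1, a methylene end with two hydrogens. So N9, N7 and C1 form a chain, and its two outer atoms are the ones that take up new bonds. The alkyne is a terminal one: C2 carries one hydrogen, and C3 carries the para-chlorophenyl ring.

The step drawn here, read from left to right, is a 1,3-dipolar cycloaddition of an azomethine imine to an alkyne.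

Reading the right-hand side, C1 ends up bonded to C2, and N9 ends up bonded to C3. Two bonds form, C1-C2 and N9-C3. C1-N7 drops to a single bond, and C2-C3 is drawn as a triple bond on the left and as a double bond on the right. The new ring has five atoms, and its two nitrogens sit side by side. The ester group stays on one ring nitrogen and the methyl group on the other, and the chlorophenyl ring stays on the ring carbon next to the nitrogen with the ester group.

The drawing leaves open how high the path climbs, where on it the transition state lies, and in what order the two new bonds are made. For the numbers that come, charges are IAO charges and bond orders are Wiberg bond orders in the IAO basis. What follows is electronic energy at B3LYP-D3(BJ)/def2-SVP in the gas phase, with each barrier counted from the complex of the two partners, wherever nothing else is named.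

Now watch the two pairs that have to join, C1 with C2 and N9 with C3: 3% into the stretch of the path in which the bonds change, the electronic energy at B3LYP-D3(BJ)/def2-SVP in the gas phase stands at 7.6 kcal/mol above the complex of the two partners; C1-C2 is 2.56 Å long (bond order 0.08), N9-C3 is 2.83 Å long (0.04).

Where does the transition state lie? The transition state lies at 26% of the stretch of the path in which the bonds change. How high is that pass? The computed path gives a barrier of 12.7 kcal/mol above the complex of the two partners, in electronic energy at B3LYP-D3(BJ)/def2-SVP in the gas phase. Beside it stands a barrier of 16.6 kcal/mol above the complex of the two partners, in electronic energy at ωB97M-V/def2-TZVP//B3LYP-D3(BJ)/def2-SVP in the gas phase.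

The path runs in one stage. Do C1-C2 and N9-C3 change together or one after the other? Along the path N9-C3 lags behind C1-C2. For the two new bonds, C1-C2 reaches half of its change at 31% of the stretch of the path in which the bonds change, and N9-C3 reaches half of its change at 66% of that stretch.

Look again at C1-C2 and N9-C3: 98% into the stretch of the path in which the bonds change, the electronic energy at B3LYP-D3(BJ)/def2-SVP in the gas phase stands at 34.7 kcal/mol below the complex of the two partners; C1-C2 is 1.52 Å long (bond order 1.00), N9-C3 is 1.50 Å long (0.94). The point at 98% of that stretch is not the path's end: its energy stands 16.4 kcal/mol above the minimum at the product end of the path. The calculation gives a reaction energy of -51.1 kcal/mol between the minima at the two ends of the path, in electronic energy at B3LYP-D3(BJ)/def2-SVP in the gas phase.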